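Which carbon of the triple bond in `[CH:4]#[C:6]C` ends up holding the sulfur of `C[S:8][OH:7]`? I start with the alkyne. It offers two carbons. C4 is the terminal one and carries a hydrogen. C6 is the inner one and carries the methyl group. Now the partner. S8 carries a methyl group and is bonded to O7, and O7 carries H7. That hydrogen is the one that moves. Sulfur goes to one alkyne carbon, H7 goes to the other, and O7 stays on S8. I see two ways to arrange that.

I draw the path with sulfur on C6: `C[C:6]#[CH:4].C[S:8][OH:7]>>C[C:6](=[CH2:4])[S@:8](C)=[O:7]`. C6-S8 forms, C4-H7 forms, O7-H7 breaks. The product has a methylene end at C4, and C6 holds both the methyl group and the sulfur.

I draw the path with sulfur on C4: `C[C:6]#[CH:4].C[S:8][OH:7]>>C/[CH:6]=[CH:4]/[S@:8](C)=[O:7]`. C4-S8 forms, C6-H7 forms, O7-H7 breaks. In this product C6 carries the former H7 beside its methyl group, and C4 carries S8. On both paths C4-C6 is drawn triple on the left and double on the right, and O7-S8 goes from single to double.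

The atoms are the same and the pairings differ. I have three open questions. How far has each bond come at the transition state? How high is each barrier? Which path do the energies favour?

I fix the yardstick for the bonds: bond orders are Wiberg bond orders in the IAO basis, at B3LYP-D3(BJ)/def2-SVP.

I take sulfur on C6. For the sulfur, C6-S8 has covered 44% of the way to its product bond order at the transition state of the sulfur at more substituted carbon path. For the migrating hydrogen, C4-H7 has covered 39% of the way to its product bond order. How do the hydrogen's old bond and its new bond stand against each other? O7-H7 and C4-H7 are about equally far along at the transition state of the sulfur at more substituted carbon path.

I move over to sulfur on C4. The questions are the same, with C4 and C6 trading roles. For the sulfur, C4-S8 has covered 47% of the way to its product bond order at the transition state of the sulfur at less substituted carbon path. For the migrating hydrogen, C6-H7 has covered 36% of the way to its product bond order. And the hydrogen's two bonds? O7-H7 and C6-H7 are about equally far along at the transition state of the sulfur at less substituted carbon path.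

Now the energies. The level is ωB97M-V/def2-TZVP//B3LYP-D3(BJ)/def2-SVP in the gas phase and the energies are given in electronic energy, unless something else is named; a barrier is counted from the separated molecules. How high is each barrier? From the sulfur at less substituted carbon path to the sulfur at more substituted carbon path the barrier in electronic energy above the separated molecules at ωB97M-V/def2-TZVP//B3LYP-D3(BJ)/def2-SVP in the gas phase goes down by 3.1 kcal/mol, from 16.9 kcal/mol to 13.8 kcal/mol. That gives me the third answer as well: the sulfur at more substituted carbon path is favoured over the sulfur at less substituted carbon path, of the paths computed.

What sets the two transition states apart? I check their place on the path. The transition state is central in both paths. Next I lay the bond changes side by side. The two paths are about the same in the mean share of their change in bond order that the three forming and breaking bonds have made, the share of its change in bond order that O7-H7 has made and the synchronicity, all at the transition state.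

I turn to the two products, each measured against the starting molecules. The reaction energy in electronic energy between the separate, relaxed molecules of the two sides at ωB97M-V/def2-TZVP//B3LYP-D3(BJ)/def2-SVP in the gas phase on the sulfur at less substituted carbon path, -29.8 kcal/mol, and that on the sulfur at more substituted carbon path, -30.0 kcal/mol, are about the same.

My final check is the barrier at the level that produced the geometries. The barrier in electronic energy above the separated molecules at B3LYP-D3(BJ)/def2-SVP in the gas phase on the sulfur at more substituted carbon path, 8.0 kcal/mol, is lower than that on the sulfur at less substituted carbon path, 11.3 kcal/mol.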